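`CC[N:2]=[N+:5]=[N-:6].c1ccc(C[C:7]#[CH:9])nc1>>CC[n:2]1[n:5][n:6][c:7](Cc2ccccn2)[cH:9]1`

`CC[N:2]=[N+:5]=[N-:6].FC(F)(F)OC[C:7]#[CH:9]>>CC[n:2]1[n:5][n:6][c:7](COC(F)(F)F)[cH:9]1`

Read from left to right, both reactions drawn here are of one class: each is a 1,3-dipolar cycloaddition of an azide to an alkyne.

What stays the same in the 2-pyridyl member and the trifluoromethoxy member is the azide, ethyl azide, and the reacting part of its partner. The azide carries its ethyl group on N2, and its chain of three nitrogens, N2, N5 and N6, is drawn with a formal positive charge on N5 and a formal negative charge on N6. The partner in each case is a terminal alkyne: C9 bears the hydrogen, C7 bears a methylene carbon, and a triple bond joins the two. In both reactions two bonds form, N2-C9 and N6-C7, and no bond breaks as drawn. Each product is a triazole, a five-membered ring of N2, N5, N6, C7 and C9, with the ethyl group on N2, hydrogen on C9 and the methylene carbon on C7. The one group that differs stands on that methylene carbon, one atom away from C7, which gains a bond. In the 2-pyridyl member it is a pyridine ring, joined through the ring carbon next to the ring nitrogen; in the trifluoromethoxy member it is an oxygen bearing a carbon with three fluorines.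

The barriers are told in electronic energy, all of them at B3LYP-D3(BJ)/def2-SVP; the zero of both barriers is the separated molecules; at 1.0 kcal/mol or less a gap counts as too close to call; no structure is optimised anew in the solvent model: the geometries are the gas-phase ones. For the 2-pyridyl member the barrier in the gas phase is 14.6 kcal/mol, for the trifluoromethoxy member it is 11.1 kcal/mol, a gap of 3.5 kcal/mol with the trifluoromethoxy member as the lower. The 2-pyridyl member's barrier stands at 16.0 kcal/mol and the trifluoromethoxy member's at 13.2 kcal/mol in a conductor-like polarizable continuum model of acetonitrile; between the two lies a gap of 2.8 kcal/mol, the trifluoromethoxy member being the lower. The barriers move by +1.4 kcal/mol for the 2-pyridyl member and by +2.1 kcal/mol for the trifluoromethoxy member between the gas phase and the conductor-like model of acetonitrile; the trifluoromethoxy member's barrier less the 2-pyridyl member's makes a gap of -3.5 kcal/mol before the change and of -2.8 kcal/mol after, a move of 0.7 kcal/mol. With 420 pairs of 327 reactions of this class counted, the sizes of the moves have these medians: 2.0 kcal/mol for a barrier, 0.3 kcal/mol for a gap; for eight of ten gaps the move is 0.8 kcal/mol or less; where the gap is called in the gas phase, in 226 pairs, the order holds in the conductor-like model of acetonitrile in 185, turns in none and is too close to call in 41; the count holds this pair too. Where a further pair of the class comes in, the gap in the gas phase carries over to the conductor-like model of acetonitrile as it is, within 0.8 kcal/mol in eight cases of ten; against a gap's 0.3 kcal/mol, a barrier's own median move is 2.0 kcal/mol: twice as much or more; these numbers leave aside how near the continuum model comes to the truth. Here the gap moves by 0.7 kcal/mol and so lies within the 0.8 kcal/mol that eight of ten keep; and the order stands: the lower barrier is the trifluoromethoxy member's in the gas phase and in the conductor-like model of acetonitrile.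

How often such an estimate holds was counted on some computed cases of the class; for further cases it may hold less often.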